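In `C[N+:7](=[CH2:3])[C-:9](C(=O)CC#N)[C:6](CC#N)=[O:1]>>C[N:7]1[CH2:3][O:1][C:6](CC#N)=[C:9]1C(=O)CC#N` the one bond to make is C3-O1, and no bond has to be cut through. N7-C3 drops to a single bond, C6-O1 drops to a single bond, and C9-C6 rises to a double bond. The step drawn here, read from left to right, is a ring closure of an acyl azomethine ylide to a 4-oxazoline.

Now the groups. C3 is the methylene end on N7, and N7 also carries a methyl group. C9 bears two acyl arms, each ending in a cyano group. O1 is the carbonyl oxygen on C6, in one of those arms, and the other arm stays outside the new ring. The product holds a five-membered ring. So a carbonyl oxygen has to reach round to the methylene end. How long is the new bond at the saddle point, how far has it come, and how does the rest of the ring keep pace?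

By bond order is meant the Wiberg bond order in the IAO basis, by charge the IAO charge, at B3LYP-D3(BJ)/def2-SVP. The transition state shows C3-O1 measuring 1.98 Å at the transition state and C3-O1 with a bond order of 0.40, and the path ends with C3-O1 measuring 1.47 Å at the product end of the path. C3-O1 has covered 39% of the way to its product bond order at the transition state. The other ring bonds in play show C9-C6 with a bond order of 1.33, N7-C3 with a bond order of 1.43 and C6-O1 with a bond order of 1.47. The transition state is s-cis: the oxygen of the non-reacting carbonyl group on C9 stands on the same side of its bond to C9 as the forming double bond C9-C6.

Where does the charge sit on the two atoms being joined? The path opens with C3 with a charge of -0.05 e at the reactant end of the path and O1 with a charge of -0.46 e. The transition state has C3 with a charge of 0.01 e at the transition state and O1 with a charge of -0.41 e.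

Where on the path does this point lie? The saddle point is early, and the path runs in one stage.

What does the closure cost, and where does it end? Unless something else is named, an energy here is an electronic energy at ωB97M-V/def2-TZVP on geometries from B3LYP-D3(BJ)/def2-SVP in the gas phase, and a barrier is counted from the reactant at its lowest located minimum. The calculation gives a barrier in electronic energy above the reactant at its lowest located minimum at ωB97M-V/def2-TZVP//B3LYP-D3(BJ)/def2-SVP in the gas phase that comes to 3.0 kcal/mol. For the step as a whole it finds a reaction energy of -10.8 kcal/mol in electronic energy between the separate, relaxed molecules of the two sides at ωB97M-V/def2-TZVP//B3LYP-D3(BJ)/def2-SVP in the gas phase.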